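`[H]/N=[CH:7]\[C:8]([C-:2]=[NH2+:4])=[N:9]\[H]`

Let us start with the bonds. C2-C7 forms and C7-C8 breaks; that is all the making and breaking there is. We draw the reactant, `[H]/N=[CH:7]\[C:8]([C-:2]=[NH2+:4])=[N:9]\[H]`, and next to it the product, `[H]/N=[CH:7]\[C:2](=[C:8]=[NH:9])[NH2:4]`. In the reactant, C8 carries three things: the imine carbon C7, its own nitrogen N9, and the carbon C2, which bears the formal negative charge next to the positively charged N4. In the product, C7 sits on C2, and C8 is left between C2 and N9 only. So the imine group on C7 shifts from one carbon to its neighbour. As drawn, C2-N4 drops to a single bond and C2-C8 rises to a double bond.

At the saddle point C2, C7 and C8 form a three-membered ring, the migrating carbon bridging the two carbons it moves between, while a bond that changes lies outside that ring.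

Now we need energies, and here we have to be careful about what we mean by them. Our convention on this board: the level is B3LYP-D3(BJ)/def2-SVP in the gas phase and the energies are given in electronic energy, unless something else is named; a barrier is counted from the minimum at the reactant end of the path. The saddle point and the minima on both sides are optimised there, and the other levels are single points on those structures. What we ask is this: how much does the barrier of this shift depend on the level we quote it at? What does the dispersion term do to it, and what does the change of level do?

We take the dispersion term to begin with: at B3LYP-D3(BJ)/def2-SVP, in electronic energy, the D3(BJ) dispersion term moves the barrier, counted from the minimum at the reactant end of the path, by 0.2 kcal/mol, which counts as about the same. Then the other level: in electronic energy in the gas phase, the change from B3LYP-D3(BJ)/def2-SVP to ωB97M-V/def2-TZVP//B3LYP-D3(BJ)/def2-SVP raises the barrier, counted from the minimum at the reactant end of the path, by 1.4 kcal/mol.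

With the shifts on the board we can write the barriers themselves underneath: keeping the structures of the saddle point and of the minima on both sides as B3LYP-D3(BJ)/def2-SVP gave them, the barrier in electronic energy above the minimum at the reactant end of the path in the gas phase is 27.5 kcal/mol at B3LYP-D3(BJ)/def2-SVP, 27.2 kcal/mol at B3LYP/def2-SVP and 28.8 kcal/mol at ωB97M-V/def2-TZVP.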